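Let us begin with what the forecaster had on the table: two structures, the list of bonds that change, the level and the medium. It saw no length and no energy from the calculation. On the board the drawing looks like this: `[H]/N=[C:5](\C)[OH:1].C[CH2:2]C>>[H]/N=[C:5](\C)[CH:2](C)C.[OH2:1]`. We give the two molecules their names: partner A is `C[CH2:2]C`, which bears C2 and H2, and partner B is `[H]/N=[C:5](\C)[OH:1]`, which bears O1 and C5.

Now we read the drawing. In partner B, C5 carries a methyl group, a double bond to nitrogen and the hydroxyl oxygen O1. In partner A, C2 is the central carbon of the chain, with two methyl groups, H2 and one further hydrogen on it. Counting the changes, C2-H2 breaks and C5-O1 breaks, while C2-C5 forms and H2-O1 forms. The reacting atoms C2, H2, O1 and C5 form a ring of four atoms at the transition state. On the right of the arrow stand water and a molecule in which C5 bears C2, with the carbon-nitrogen double bond still in place.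

The forecaster reasoned that neither partner would be polarized in a way that helps. A hydroxyl oxygen would be a poor leaving group from a neutral carbon like C5. The hydrogen that O1 would need should be tightly held, since it would come from an unactivated alkane. Propane should offer only a weakly hydridic hydrogen. The ring of four atoms was expected to give poor orbital overlap. The forecaster concluded that the barrier would lie above those of ordinary pericyclic reactions.

For the geometry, the forecaster argued that the hydroxyl oxygen on trigonal C5 would block the approach of C2. It reasoned that C5-O1 would have to be largely broken before C2-C5 could form. C2-H2 was expected to stretch as H2 moved toward O1. The forecaster concluded that both breaking bonds would be far along and the new bonds would form only at the end, so the saddle point should sit late on the path.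

Now we open the calculation. The saddle point has a single imaginary frequency of 1692i cm-1, and along the path the bonds change in one stage. We look at what moves in that mode. C2-H2 makes up 52% of the stretching of the four forming and breaking bonds in the imaginary mode, and H2-O1 makes up 47% of the stretching of the four forming and breaking bonds in the imaginary mode. On the heavy atoms, C5-O1 makes up 1% of the stretching of the four forming and breaking bonds in the imaginary mode, and C2-C5 makes up 0% of the stretching of the four forming and breaking bonds in the imaginary mode.

We take the lengths one at a time, beginning with the bond to H2 in partner A. The path starts from C2-H2 at 1.10 Å at the reactant end of the path and arrives at C2-H2 at 1.41 Å at the transition state. The forecast of 1.45 Å for C2-H2 was 0.04 Å too long, which counts as a hit. At the hydroxyl carbon, the path starts from C5-O1 at 1.35 Å at the reactant end of the path and arrives at C5-O1 at 1.80 Å at the transition state. On that stretch, the forecast of 1.95 Å for C5-O1 was 0.15 Å too long, which counts as a hit. The two new bonds at the saddle point come as C2-C5 at 2.08 Å and H2-O1 at 1.22 Å. Next to these we write C2-C5 at 1.52 Å at the product end of the path and H2-O1 at 0.97 Å.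

How far has each bond come? For that we use bond orders, and the charges are IAO charges and the bond orders are of Wiberg's kind, in the IAO basis, at B3LYP-D3(BJ)/def2-SVP. C2-H2 stands at 66% of its change in bond order at the transition state, and C5-O1 stands at 57% of its change in bond order. H2-O1 stands at 44% of its change in bond order, and C2-C5 stands at 38% of its change in bond order. As raw values, the bond order of C2-H2 at the transition state, 0.32, is smaller than that of C5-O1, 0.46, and the bond order of C2-C5 at the transition state, 0.37, and that of H2-O1, 0.39, are about the same. At the transition state, C2-H2 is further along than C2-C5. Stepping back from the single bonds, the four forming and breaking bonds have made 51% of their change in bond order on average at the transition state, with a synchronicity of 0.86 at the transition state. The blind forecast that the transition state would be late does not hold: the saddle point is central.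

A word on the frontier orbitals of the two partners: the gap from the HOMO of partner B to the LUMO of partner A at B3LYP-D3(BJ)/def2-SVP, 8.9 eV, is smaller than the gap from the HOMO of partner A to the LUMO of partner B at B3LYP-D3(BJ)/def2-SVP, 9.6 eV.

We turn to the energies, and energies are given in electronic energy at ωB97M-V/def2-TZVP//B3LYP-D3(BJ)/def2-SVP in the gas phase, unless something else is named, and a barrier is counted from the complex of the two partners. From end to end the path carries a reaction energy of 0.3 kcal/mol in electronic energy between the minima at the two ends of the path at ωB97M-V/def2-TZVP//B3LYP-D3(BJ)/def2-SVP in the gas phase. What does it cost to deform each partner into its saddle-point shape? The 31.5 kcal/mol of electronic energy to distort partner A, the 54.4 kcal/mol of electronic energy to distort partner B and the electronic interaction energy of 1.6 kcal/mol between them add up to the barrier of 87.5 kcal/mol in electronic energy above the separated molecules at B3LYP-D3(BJ)/def2-SVP in the gas phase. The electronic distortion energy of partner B at B3LYP-D3(BJ)/def2-SVP in the gas phase, 54.4 kcal/mol, is larger than that of partner A, 31.5 kcal/mol. The height that the whole board has been working toward is a barrier in electronic energy above the complex of the two partners at ωB97M-V/def2-TZVP//B3LYP-D3(BJ)/def2-SVP in the gas phase that comes to 94.0 kcal/mol. The blind forecast of 88.0 kcal/mol for the barrier in electronic energy above the complex of the two partners at ωB97M-V/def2-TZVP//B3LYP-D3(BJ)/def2-SVP in the gas phase was 6.0 kcal/mol too low.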